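Let us start with what the drawing tells us. The first partner, `C[C:4]1([OH:8])C(O)[CH2:7]1`, is a three-membered carbon ring. C4 carries a methyl group and the hydroxyl group whose oxygen is O8 and whose hydrogen is H8. C7 is the methylene corner of the ring, and the remaining ring carbon carries a second hydroxyl group that takes no part. The second partner, `N[CH:9]=[O:3]`, has an amino group sitting directly on the carbonyl carbon C9, with O3 as the carbonyl oxygen. The product is the open chain `C[C:4](C(O)[CH2:7][CH:9](N)[OH:3])=[O:8]`.

Now we go round the changes. C7-C4 breaks, which opens the ring. C9-C7 forms, which ties the methylene carbon to the other partner. O8-H8 breaks and O3-H8 forms, moving the hydrogen from one oxygen to the other. C4-O8 rises to a double bond and C9-O3 drops to a single bond. The reacting atoms C4, C7, C9, O3, H8 and O8 close a ring of six at the transition state.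

What would somebody say who sees only this? The forecaster reasoned that nothing in the loop is charged, so the path should run in one stage. It reasoned that opening the small ring and making a ketone at C4 should ease the cleavage. It thought that the amino group on C9 would make this carbon a reluctant partner, and that H8 would not move freely. From these two opposing pulls the forecaster concluded that the barrier would be high for a shift of this kind. The forecaster expected C7-C4 to change before O3-H8, because opening the ring was thought to be the driving force. It expected a central transition state, arguing that breaking would be advanced there while the new bonds should be only partly made.

Before we walk the path we fix two conventions: by bond order is meant the Wiberg bond order in the IAO basis, by charge the IAO charge, and energies are given in electronic energy at B3LYP-D3(BJ)/def2-SVP in the gas phase, unless something else is named, and a barrier is counted from the complex of the two partners.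

We go straight to the top and look at where H8 stands between its two oxygens and at the two carbon-carbon distances: 38% into the stretch of the path in which the bonds change, the electronic energy at B3LYP-D3(BJ)/def2-SVP in the gas phase stands at 37.6 kcal/mol above the complex of the two partners; C9-C7 is 2.23 Å long (bond order 0.37), O3-H8 is 1.08 Å long (0.57), C7-C4 is 1.90 Å long (0.46), O8-H8 is 1.35 Å long (0.29). On the position of this saddle point: the blind forecast that the transition state would be central holds: judged by how far the bond changes have come, the transition state is central.

For the height of the climb the calculation gives a barrier of 37.6 kcal/mol in electronic energy above the complex of the two partners at B3LYP-D3(BJ)/def2-SVP in the gas phase. Beside it, on the same geometries, it gives a barrier of 41.3 kcal/mol in electronic energy above the complex of the two partners at ωB97M-V/def2-TZVP//B3LYP-D3(BJ)/def2-SVP in the gas phase. On the height: the blind forecast of 39.0 kcal/mol for the barrier in electronic energy above the complex of the two partners at B3LYP-D3(BJ)/def2-SVP in the gas phase was 1.4 kcal/mol too high, which counts as a hit.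

How do the four bonds stand against each other at the top? The calculation says that at the transition state, C7-C4 is less advanced than O3-H8, and that O3-H8 is further along than C9-C7 at the transition state. On the sequence along the whole path: the blind forecast that C7-C4 would change before O3-H8 along the path has the numbers leaning against it: at the transition state they put O3-H8 ahead, though not by enough on every measure for a firm call.

Next we look at the product end, asking what has become of the old ring bond and of the link from C7 to C9: 99% into the stretch of the path in which the bonds change, the electronic energy at B3LYP-D3(BJ)/def2-SVP in the gas phase stands at 9.3 kcal/mol above the complex of the two partners; C9-C7 is 1.64 Å long (bond order 0.93), O3-H8 is 0.96 Å long (0.79), C7-C4 is 2.30 Å long (0.06), O8-H8 is 1.73 Å long (0.08).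

That leaves the shape of the path between these two points: the blind forecast that the path would run in one stage holds: the path runs in one stage.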